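I start with what is drawn. One reactant is `[CH2:6]=[O:4]`, a carbonyl of carbon C6 and oxygen O4 with two hydrogens on C6. The other is `[H]/N=C(\N)[O:9][CH:8]=C`. Its oxygen O9 sits between two carbons. One of them carries an imine nitrogen and an amino group. The other is C8, one end of a vinyl group. The product is `[H]/N=C(\N)OCOC=C`.

Now the bonds. C6-O9 forms. C8-O4 forms. C8-O9 breaks. C6-O4 drops to a single bond. The carbonyl unit ends up between O9 and C8. The reacting atoms O9, C6, O4 and C8 form a ring of four atoms at the transition state.

What would one expect from the structures alone? The forecaster reasoned that a four-centred exchange across a carbonyl should cost a lot of energy. It mistakenly thought that the nitrogens push electron density toward O9, when in fact the imine group draws density from that oxygen, and from this premise it reasoned that O9 would begin by attacking C6. The forecaster thought that this attack would put negative charge on O4 and would weaken C8-O9. The forecaster argued that the vinyl group would not support a cation at C8, so that C8-O9 could not simply ionise. C8-O9 was expected to be clearly stretched at the saddle while C8-O4 would still be long. C8-O9 should therefore change before C8-O4, in the forecaster's view. The forecaster pictured two stages around one saddle, with the closing of C8-O4 expected as the second motion. The forecaster judged that the key distances at the saddle would lie midway between the two ends, and it guessed a central transition state. The forecaster assumed that the oxygen it took to be nucleophilic would offset only part of the cost of the four-centre shape, and it guessed the barrier accordingly.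

Now I walk the path. I fix the conventions before any value appears. For energies, the level is B3LYP-D3(BJ)/def2-SVP in the gas phase and the energies are given in electronic energy, unless something else is named; a barrier is counted from the complex of the two partners. For the bonds, by bond order is meant the Wiberg bond order in the IAO basis, by charge the IAO charge.

I look at the reactant end of the stretch, at the three bonds around O9 and C8. There, 4% into the stretch of the path in which the bonds change, the electronic energy at B3LYP-D3(BJ)/def2-SVP in the gas phase stands at 20.5 kcal/mol above the complex of the two partners; C6-O9 is 2.07 Å long (bond order 0.14), C8-O4 is 2.41 Å long (0.02), C8-O9 is 1.38 Å long (1.00).

Next question: where is the top? In the calculation, the transition state comes at 55% of the stretch of the path in which the bonds change. On that placement, the blind forecast that the transition state would be central holds: judged by how far the bond changes have come, the transition state is central. At that point C6-O9 is further along than C8-O4 at the transition state.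

How high is the top? The path's own level yields a barrier of 66.1 kcal/mol in electronic energy above the complex of the two partners at B3LYP-D3(BJ)/def2-SVP in the gas phase. Beside it, on the same geometry, stands a barrier of 64.7 kcal/mol in electronic energy above the complex of the two partners at ωB97M-V/def2-TZVP//B3LYP-D3(BJ)/def2-SVP in the gas phase. The blind forecast of 42.0 kcal/mol for the barrier in electronic energy above the complex of the two partners at B3LYP-D3(BJ)/def2-SVP in the gas phase lies 24.1 kcal/mol under the calculated value.

I go past the top and check the same three bonds again, on the product side. Here, 74% into the stretch of the path in which the bonds change, the electronic energy at B3LYP-D3(BJ)/def2-SVP in the gas phase stands at 52.1 kcal/mol above the complex of the two partners; C6-O9 is 1.47 Å long (bond order 0.87), C8-O4 is 1.76 Å long (0.72), C8-O9 is 1.93 Å long (0.23).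

Now the halfway marks of the two bonds at C8. For the breaking bond, C8-O9 is half changed at 57% of the stretch of the path in which the bonds change. For the forming bond, C8-O4 is half changed at 61% of that stretch. As to the sequence of these two, the blind forecast that C8-O9 would change before C8-O4 along the path stays open: the calculation does not settle it.

One question is left: how many stages does the path have? Regarding the shape of the path, the forecast that the path would run in two stages does not hold: along the path the bonds change in one stage.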